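Which bonds have to be made and broken, atom by atom, in `[BH3-:3][NH3+:7].C[C:8](C)=[N:6]c1cccc(F)c1>>[BH2:3][NH2:7].C[CH:8](C)[NH:6]c1cccc(F)c1`?

The step drawn here, read from left to right, is a transfer of two hydrogens from an amine borane to an imine.

H7-N6 and H3-C8 have to be made; H7-N7 and B3-H3 have to be broken.

What does each molecule carry at its reacting atoms? In the amine borane `[BH3-:3][NH3+:7]`, B3 is joined to N7 and each of these atoms bears three hydrogens, among them H3 on B3 and H7 on N7. As drawn, B3 holds a formal negative charge and N7 a formal positive charge. The imine `C[C:8](C)=[N:6]c1cccc(F)c1` has a double bond between C8 and N6. C8 bears two methyl groups, and N6 bears a benzene ring with a fluorine meta to N6.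

What is new in the products? C8-N6 drops to a single bond, C8 now bears the former H3, and N6 now bears the former H7: that is `CC(C)Nc1cccc(F)c1`. In `[BH2:3][NH2:7]`, B3 and N7 each bear two hydrogens and no formal charge.

In the steps of this class two molecules meet at the saddle point; either barrier is a height above the separated molecules; energies, harmonic frequencies and geometries are from B3LYP-D3(BJ)/def2-SVP, gas phase.

Vibrations keep half a quantum each even at absolute zero: the zero-point energy; its change on the way to the saddle point goes into the barrier.

In electronic energy the barrier is 5.3 kcal/mol, with zero-point energy 4.2 kcal/mol: this step's correction comes to -1.1 kcal/mol.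

-1.4 kcal/mol is the median correction over 113 of the class's steps, and -1.9 kcal/mol to -0.8 kcal/mol holds four in five of them; the step told here lies inside that range.

Taking 1.4 kcal/mol off the electronic barrier of each of these steps gave the one with zero-point energy to within 0.6 kcal/mol in at least four cases in five: the margin to keep.

On this step the rule predicts 3.9 kcal/mol, the calculation finds 4.2 kcal/mol, 0.3 kcal/mol away, inside the margin. This step's electronic barrier is better taken from ωB97M-V/def2-TZVP, which on the same geometries gives 12.6 kcal/mol.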